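At the reactant end of the path, before any bond has started to change, the two reactants are drawn as separate molecules. They are the diazo compound `C[CH:7]=[N+:3]=[N-:2]` and the alkyne `CC(=O)[C:6]#[CH:5]`. The step as drawn reads `C[CH:7]=[N+:3]=[N-:2].CC(=O)[C:6]#[CH:5]>>CC(=O)[C:6]1=[CH:5][C@@H:7](C)[N:3]=[N:2]1`. As drawn, from left to right, this step is a 1,3-dipolar cycloaddition of a diazo compound to an alkyne.

In the diazo compound, C7 carries one methyl group and one hydrogen and is double-bonded to N3, which bears the formal positive charge. N3 is in turn double-bonded to the terminal nitrogen N2, which bears the formal negative charge. The chain of C7, N3 and N2 is the three-atom partner of the step, and its two ends are C7 and N2. In the alkyne, C5 and C6 are joined by a triple bond. C5 is the terminal carbon and carries one hydrogen. C6 is the internal carbon and carries an acetyl group, whose carbonyl carbon is bonded directly to C6 and bears a methyl group and the carbonyl oxygen.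

The two ends of the chain add across the two carbons of the alkyne. C7-C5 forms between the diazo carbon and the hydrogen-bearing alkyne carbon. N2-C6 forms between the terminal nitrogen and the alkyne carbon that bears the acetyl group. Two bonds form, and none breaks as drawn, so the product holds every atom of both reactants. C7-N3 drops to a single bond. C5-C6 is drawn triple in the reactant and double in the product.

The product `CC(=O)[C:6]1=[CH:5][C@@H:7](C)[N:3]=[N:2]1` contains a ring of five atoms, read around as C7, C5, C6, N2 and N3. The ring holds a double bond between C5 and C6 and a double bond between N2 and N3, and the formal charges of the diazo compound are absent from the product as drawn. C7 now carries four different partners, namely the methyl group, its hydrogen, N3 and C5, and it is drawn with one defined configuration. C5 keeps its hydrogen and C6 keeps the acetyl group, while neither nitrogen carries a substituent. At the saddle point the reacting atoms C7, N3, N2, C6 and C5 form a ring of five atoms.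

Counted from the complex of the two partners, the energies are electronic, at B3LYP-D3(BJ)/def2-SVP in the gas phase; how far a bond has come is measured by the share made of its change in Wiberg bond order from end to end of the path. The step has a barrier of 11.1 kcal/mol and a reaction energy of -53.6 kcal/mol. The saddle point has C7-C5 at 2.16 Å (bond order 0.33) and N2-C6 at 2.57 Å (bond order 0.16). 23%: so far, on the mean, the two forming bonds have come at the saddle point; over 233 steps of the class, computed alike, the median is 27%, and the middle eight tenths run from 23% to 30%: this step lies at the lower edge of that span. Halved at the median of their reaction energies, -44.0 kcal/mol, these steps show a median of 25% at the saddle points of the more downhill half and of 28% in the other half: in this class the bonds have come less far at the saddle points of the more downhill steps; this step is of the more downhill half. Beside two other classes computed alike, from the most downhill on, each with its median reaction energy and the median of how far the bonds have come at its saddle points: this step's own class, 233 steps: -44.0 kcal/mol, 27%; 174 steps of the kind a 6 pi electrocyclic ring closure: -22.7 kcal/mol, 40%; 158 steps of the kind a loss of carbon monoxide from a furan-2,3-dione to an alpha-oxoketene: +18.8 kcal/mol, 69%.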